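`c1(cc[cH:8][c:6]([c:7]1[CH3:1])-[c:5]1[c:9]2[cH:10]nn(C)c2cc[cH:2]1)NC(=O)c1nc2c(s1)CNCC2`

C6-C5 is the bond I watch. It is a single bond joining two aromatic ring systems. `c1(cc[cH:8][c:6]([c:7]1[CH3:1])-[c:5]1[c:9]2[cH:10]nn(C)c2cc[cH:2]1)NC(=O)c1nc2c(s1)CNCC2` I start at C6. That atom sits in a benzene ring, and the same ring carries an amide nitrogen. I follow the amide to a thiazole, which is fused to a ring holding an amine nitrogen. Then I go to C5. That atom sits in the benzene half of an indazole, and the indazole bears a methyl group on nitrogen. What happens here is the passage of two linked aromatic rings through a common plane. I check each side of the bond in turn. Around C6-C5, C8 bears a hydrogen, C7 bears a methyl group, C2 bears a hydrogen and C9 belongs to a fused ring. Now I settle where my numbers come from. Behind energies and structures stands the neural network potential OrbMol v2. Then I set out my questions. How far from the plane do the rings sit at rest? Does the bond stretch on the way through? Which contact gets tightest? How tall is the barrier, and do the two minima end level? I walk through the motion now. Going through the plane brings C7 past C2 and C8 past C9. The twist about C6-C5 is about 60° in the first minimum, 3° at the saddle and about 60° in the second minimum. C6-C5 is 1.49 Å in the first minimum, 1.50 Å in the transition state and 1.49 Å in the second minimum. Where C7 passes C2, H1···H2 closes to 1.89 Å at the saddle. On the edge where C8 faces C9, the closest contact at the transition state is H8···H10 at 1.76 Å. I turn to the energies next. The potential aims to copy ωB97M-V in def2-TZVPD. I fix my convention before I read any value. Barriers count from the starting form, as gas-phase electronic energy, where nothing else is named. I count a climb of 14.5 kcal/mol in electronic energy to the saddle point. The path began from one initial conformer. I also note a barrier of 16.3 kcal/mol in free energy at 298 K, low modes treated after Grimme. The end minus the start comes to 0.5 kcal/mol in electronic energy, and the two count as level. In free energy at 298 K, the end minus the start is 0.4 kcal/mol. My path ends here. The passage with C7 facing C9 was not computed.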